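`[S:6](=O)(=O)([C:5]1([CH2:2]C(NO)=O)[CH2:1][CH2:3][O:7][CH2:8][CH2:4]1)c1ccc(cc1)Oc1ccccc1`

I start with the two groups on C5. One is the methylene C2, and it carries a hydroxamic acid. The other is the sulfonyl S6, and it carries a benzene ring with a phenoxy group at its para position. Here is the whole molecule: `[S:6](=O)(=O)([C:5]1([CH2:2]C(NO)=O)[CH2:1][CH2:3][O:7][CH2:8][CH2:4]1)c1ccc(cc1)Oc1ccccc1`. The source of coordinates and energies is OrbMol v2, which is a neural network potential. Now the moving part. I read it off the labels: C4-C8-O7-C3-C1-C5. Every atom in that chain belongs to the ring. C5 bonds back to C4, and the loop is complete. O7 is the one heteroatom in the ring. It sits across the ring from C5. C1 and C4 flank C5. C3 and C8 flank O7. Only the torsions in this ring turn. What happens here is a tetrahydropyran ring moving out of its chair.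

The forecaster began from an unsubstituted ring of this kind, placing the twist-boat well above the chair and the barrier a little higher still, because the half-chair passage eclipses several ring bonds. The short carbon-oxygen bonds stiffened the torsions around O7, it reasoned, yet those torsions carried fewer hydrogens, and the two effects largely cancelled. It then turned to the substituents: in the start chair C2 pressed on the axial hydrogens of C3 and C8, and the sulfonyl group crowded the hydrogens of C1 and C4 from its gauche seat. Twisting the ring splayed the two groups on C5 and relieved those contacts, so it judged the start somewhat destabilised and the end form lowered. The transition state, it thought, gained less of this relief, because eclipsing around C5 and C1 or C4 hurt at a quaternary carbon, and it kept the barrier near the parent value, only slightly lower. The hydroxamic arm on C2 might hold its hydrogen bond to a sulfonyl oxygen throughout and gain a little by pointing towards O7 in the twist-boat. The aryl ether tail it treated as a spectator.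

Now I run the path. The chair is the one in which C2 on C5 is axial and S6 on C5 is equatorial. The path starts from this chair, which need not be the lower one. A chair lies at the start and a twist-boat at the end. In the chair the ring's puckering amplitude is 0.56 Å, at the top 0.59 Å, in the twist-boat 0.77 Å. I turn to the energies. Counting starts at the first minimum, with gas-phase electronic energy, if nothing else is said. The ring faces a barrier of 9.2 kcal/mol in electronic energy. The path was followed from one initial conformer. On the barrier in electronic energy the forecaster gave 9.5 kcal/mol, which is 0.3 kcal/mol too high. The potential was fitted to ωB97M-V in def2-TZVPD. I add the thermal terms. The same step carries a free energy barrier of 9.0 kcal/mol at 298 K (Grimme's treatment of low modes). I also read off a return barrier of 5.0 kcal/mol in electronic energy. The second minimum sits 4.2 kcal/mol above the first in electronic energy. In free energy at 298 K, the end minus the start is 3.7 kcal/mol. For the end minus the start in electronic energy the forecast was 4.0 kcal/mol, 0.2 kcal/mol too low. The step ends before the opposite chair, which was not computed.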